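Notes to self: one saddle point, several levels. The step as drawn runs `CCC(=O)[C:9]#[N+:1][S-:5].CC/[CH:4]=[N:2]/C>>CCC(=O)[C:9]1=[N:1][S:5][N:2](C)[C@@H:4]1CC`. On the left, C9 carries a carbonyl group with an ethyl group beyond it, so the carbonyl carbon sits right next to a reacting carbon. C9 is triply bonded to N1, and N1 is bonded to S5. The formal charges are plus on N1 and minus on S5, and the product drawn on the right carries neither of them. In the other partner, C4 has one hydrogen and an ethyl group, N2 has a methyl group, and C4-N2 is drawn as a double bond. Two bonds form: C9-C4 and S5-N2. C4-N2 drops to a single bond. C9-N1 is drawn triple on the left and double on the right. The product has a five-membered ring of C9, N1, S5, N2 and C4, with the carbonyl group on C9, the ethyl group on C4 and the methyl group on N2.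

The step drawn here, read from left to right, is a 1,3-dipolar cycloaddition of a nitrile sulfide to an imine. This way round is one of two ways in which these two partners could add; calculation alone does not settle which way such partners take in an experiment.

The saddle point and the minima on both sides were optimised at B3LYP-D3(BJ)/def2-SVP, and every other level in these notes is a single point on those geometries. Open questions: how high is the barrier at the geometry's own level, and what does each other level make of this same saddle point? What happens to the reaction energy from level to level?

For these notes, unless the sentence names something else, read every energy as electronic energy at B3LYP-D3(BJ)/def2-SVP in the gas phase and every barrier as measured from the separated molecules. Start with the geometry's own level, where the calculation has a barrier that comes to 8.8 kcal/mol above the separated molecules, in electronic energy at B3LYP-D3(BJ)/def2-SVP in the gas phase. For the whole step from left to right, the computed value is a reaction energy that comes to -32.7 kcal/mol between the separate, relaxed molecules of the two sides, in electronic energy at B3LYP-D3(BJ)/def2-SVP in the gas phase.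

Now the single points, one functional after another. The next one on the list returns a barrier that comes to 18.1 kcal/mol above the separated molecules, in electronic energy at B3LYP/6-31G(d)//B3LYP-D3(BJ)/def2-SVP in the gas phase. Its value for the whole step is a reaction energy that comes to -22.6 kcal/mol between the separate, relaxed molecules of the two sides, in electronic energy at B3LYP/6-31G(d)//B3LYP-D3(BJ)/def2-SVP in the gas phase. How far apart are these two barriers? Set against B3LYP-D3(BJ)/def2-SVP, B3LYP/6-31G(d)//B3LYP-D3(BJ)/def2-SVP raises the barrier, counted from the separated molecules, by 9.3 kcal/mol; both barriers are in electronic energy in the gas phase.

Next comes a different functional on a different basis set. This single point has a barrier that comes to 10.4 kcal/mol above the separated molecules, in electronic energy at PBE0-D3(BJ)/def2-TZVP//B3LYP-D3(BJ)/def2-SVP in the gas phase. For the whole step it comes out with a reaction energy that comes to -40.8 kcal/mol between the separate, relaxed molecules of the two sides, in electronic energy at PBE0-D3(BJ)/def2-TZVP//B3LYP-D3(BJ)/def2-SVP in the gas phase. And the shift? Set against B3LYP-D3(BJ)/def2-SVP, PBE0-D3(BJ)/def2-TZVP//B3LYP-D3(BJ)/def2-SVP raises the barrier, counted from the separated molecules, by 1.6 kcal/mol; both barriers are in electronic energy in the gas phase.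

One level remains, with the same basis set as the one just read and another functional. The calculation there arrives at a barrier that comes to 15.7 kcal/mol above the separated molecules, in electronic energy at M06-2X/def2-TZVP//B3LYP-D3(BJ)/def2-SVP in the gas phase. The whole step is a reaction energy that comes to -37.7 kcal/mol between the separate, relaxed molecules of the two sides, in electronic energy at M06-2X/def2-TZVP//B3LYP-D3(BJ)/def2-SVP in the gas phase. What is the shift this time? Set against B3LYP-D3(BJ)/def2-SVP, M06-2X/def2-TZVP//B3LYP-D3(BJ)/def2-SVP raises the barrier, counted from the separated molecules, by 6.9 kcal/mol; both barriers are in electronic energy in the gas phase.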